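Student: When someone quotes the barrier for this cycloaddition, which number do they mean?

Tutor: Start with the drawn structures. The diene `[CH2:4]=[C:7]1CCCC[C:3]1=[CH2:1]` is a six-membered carbon ring that carries two methylene groups on neighbouring ring carbons, C3 and C7. The methylene ends are C1 and C4. The partner `[CH2:2]=[CH:6]C=O` has a formyl group on C6, and C2 is its free methylene end. In the product, C4-C2 forms and C1-C6 forms. C4-C7 drops to a single bond, C3-C1 drops to a single bond and C2-C6 drops to a single bond, while C7-C3 rises to a double bond. The six reacting atoms make up a ring at the exo transition state, where the formyl group is s-cis to the C2-C6 double bond.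

Before any number, here is what a forecaster who saw only the structures made of it. The forecaster reasoned that the ring locks the two methylene ends in the arrangement needed for addition, so that reaching it should cost nothing. It reasoned that the formyl group would make the alkene partner more willing to react. The forecaster concluded that the climb should be that of a reactive pair. For the reaction energy, the forecaster argued that two sigma bonds would be bought for two pi bonds, and that the new double bond with four carbon substituents should add a further gain.

Now we need a convention: unless something else is named, an energy here is an electronic energy at M06-2X/def2-TZVP on geometries from B3LYP-D3(BJ)/def2-SVP in the gas phase, and a barrier is counted from the separated molecules. For this saddle point the calculation gives a 17.0 kcal/mol barrier in electronic energy above the separated molecules at M06-2X/def2-TZVP//B3LYP-D3(BJ)/def2-SVP in the gas phase. On the climb, the blind forecast of 15.0 kcal/mol for the barrier in electronic energy above the separated molecules at M06-2X/def2-TZVP//B3LYP-D3(BJ)/def2-SVP in the gas phase came out 2.0 kcal/mol too low, which counts as a hit. The product side lies at a -47.3 kcal/mol reaction energy in electronic energy between the separate, relaxed molecules of the two sides at M06-2X/def2-TZVP//B3LYP-D3(BJ)/def2-SVP in the gas phase. The blind forecast of -41.0 kcal/mol for the reaction energy in electronic energy between the separate, relaxed molecules of the two sides at M06-2X/def2-TZVP//B3LYP-D3(BJ)/def2-SVP in the gas phase came out 6.3 kcal/mol too high.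

That one barrier is a choice among several. Take the level of theory: with the saddle point and the minima on both sides kept as optimised at B3LYP-D3(BJ)/def2-SVP, the barrier in electronic energy above the separated molecules in the gas phase comes to 9.6 kcal/mol at B3LYP-D3(BJ)/def2-SVP, 13.7 kcal/mol at B3LYP-D3(BJ)/def2-TZVP, 14.7 kcal/mol at ωB97M-V/def2-SVP, 14.2 kcal/mol at ωB97X-D/def2-SVP and 17.0 kcal/mol at M06-2X/def2-TZVP. Each can be set against the geometry's own level. With the other basis set, in electronic energy in the gas phase, the change from B3LYP-D3(BJ)/def2-SVP to B3LYP-D3(BJ)/def2-TZVP//B3LYP-D3(BJ)/def2-SVP raises the barrier, counted from the separated molecules, by 4.0 kcal/mol. For one of the other functionals, in electronic energy in the gas phase, the change from B3LYP-D3(BJ)/def2-SVP to ωB97M-V/def2-SVP//B3LYP-D3(BJ)/def2-SVP raises the barrier, counted from the separated molecules, by 5.1 kcal/mol. Likewise, in electronic energy in the gas phase, the change from B3LYP-D3(BJ)/def2-SVP to ωB97X-D/def2-SVP//B3LYP-D3(BJ)/def2-SVP raises the barrier, counted from the separated molecules, by 4.6 kcal/mol. The surroundings come at the end. Going from the gas phase to a conductor-like polarizable continuum model of toluene at B3LYP-D3(BJ)/def2-SVP, in electronic energy, moves the barrier, counted from the separated molecules, by 0.1 kcal/mol, which counts as about the same. As for the second medium, going from the gas phase to a conductor-like polarizable continuum model of acetonitrile at B3LYP-D3(BJ)/def2-SVP, in electronic energy, moves the barrier, counted from the separated molecules, by 0.1 kcal/mol, which counts as about the same.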